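`C[C:6](C)=[O+:3][O-:7].C1CC(CC[SH:8])C1`

Two methyl groups sit on C6 of the carbonyl oxide. C6 is double-bonded to O3, which carries the formal positive charge, and O3 is joined to O7, which carries the formal negative charge. In the thiol, S8 bears H8 and a chain of two methylene groups, and that chain ends on a ring of four carbons. The reaction as drawn is `C[C:6](C)=[O+:3][O-:7].C1CC(CC[SH:8])C1>>C[C:6](C)([O:3][OH:7])[S:8]CCC1CCC1`. As drawn, from left to right, this step is an addition of the S-H bond of a single thiol molecule across a carbonyl oxide, computed in the gas phase.

Reading across the arrow, two bonds form and one breaks: C6-S8 forms, O7-H8 forms and S8-H8 breaks. C6-O3 drops to a single bond. H8 stands on sulfur on the left and on O7 on the right, where C6 holds two methyl groups, O3 and S8. O3 stays between C6 and O7 on both sides of the arrow. The two reactants are joined into a single molecule through C6-S8.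

To follow these bonds along the path, note that the bond orders are of Wiberg's kind, in the IAO basis. For the energies, here the level is B3LYP-D3(BJ)/def2-SVP in the gas phase, energies are told in electronic energy and a barrier is measured from the complex of the two partners, save where something else is named.

The atoms to watch are C6, S8, O7 and H8. Watching them, one finds that at 25% of the stretch of the path in which the bonds change, the electronic energy at B3LYP-D3(BJ)/def2-SVP in the gas phase is 2.9 kcal/mol above the complex of the two partners, with C6-S8 at 2.69 Å (bond order 0.19), O7-H8 at 1.69 Å (0.15), S8-H8 at 1.41 Å (0.82).

Where on the path does the transition state lie? The transition state is reached at 34% of the stretch of the path in which the bonds change. How high does it stand? The calculation gives a barrier of 3.3 kcal/mol above the complex of the two partners, in electronic energy at B3LYP-D3(BJ)/def2-SVP in the gas phase. Beside it stands a barrier of 5.7 kcal/mol above the complex of the two partners, in electronic energy at ωB97M-V/def2-TZVP//B3LYP-D3(BJ)/def2-SVP in the gas phase.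

How far have the three forming and breaking bonds come at the transition state? The three forming and breaking bonds have made 25% of their change in bond order at the transition state, on average: by that measure (under 40% early, over 60% late) it is early; where it lies on the way, in per cent of the stretch, is another measure.

H8 is the atom shared by two of these bonds. Do O7-H8 and S8-H8 change one after the other, or together along the path? Along the path O7-H8 and S8-H8 change together. And how do they stand at the transition state? O7-H8 and S8-H8 are about equally far along at the transition state.

At what point of the stretch does each drawn bond reach the midpoint of its change? C6-S8 reaches half of its change at 45% of the stretch of the path in which the bonds change, O7-H8 reaches half of its change at 42% of that stretch, and S8-H8 reaches half of its change at 42% of that stretch.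

The path has a single stage. Then, for C6-S8, O7-H8 and S8-H8, at 96% of the stretch of the path in which the bonds change, the electronic energy at B3LYP-D3(BJ)/def2-SVP in the gas phase is 23.9 kcal/mol below the complex of the two partners, with C6-S8 at 2.03 Å (bond order 0.86), O7-H8 at 0.99 Å (0.77), S8-H8 at 2.18 Å (0.11). At 96% of that stretch the path is not yet at its end: the energy there lies 5.0 kcal/mol above the minimum at the product end of the path. The calculation gives a reaction energy of -28.9 kcal/mol between the minima at the two ends of the path, in electronic energy at B3LYP-D3(BJ)/def2-SVP in the gas phase.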